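An imine carbon carrying a vinyl group, next to it a carbon carrying a hydroxyl group, and next to that an aldehyde group: those are the groups you meet along this reactant, and the whole step as drawn is `[H]/N=[C:8](\[CH:3]=C)[CH:9](O)[CH:5]=O>>N=[C:8]=[CH:9]O.C=[CH:3][CH:5]=O`. The steps of its class are taken from two public data sets and computed anew: those in which the same pattern of bonds between the same elements forms, breaks and changes in order.

Now go through the reactant with me. What is C8? It is the imine carbon, with a double bond to nitrogen and single bonds to two carbons, C3 and C9. C3 is the vinyl carbon bonded to C8, and its double bond runs to a methylene end that carries no label. C9 bears one hydrogen and a hydroxyl group, and it is joined to C5. C5 is the aldehyde carbon, with its double bond to oxygen and its hydrogen. So the four labelled carbons form an open chain, C3, C8, C9, C5, with the vinyl group and the aldehyde group at its two ends.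

What has to change? The new bond is C5-C3, between the aldehyde carbon and the vinyl carbon. Two bonds break in the same step, C9-C5 and C8-C3, and these are the bonds that tie the two end groups to the middle of the chain. C9-C8 rises to a double bond. At the saddle point the reacting atoms C3, C5, C9 and C8 form a ring of four atoms.

And what comes out? Two molecules, from the one that went in. The aldehyde carbon now bears the vinyl group: this is propenal, `C=CC=O`. The other product is a ketenimine, `N=[C:8]=[CH:9]O`, in which C8 stands between nitrogen and C9 with a double bond to each.

Barriers from the minimum at the reactant end of the path, in electronic energy, in the gas phase, on geometries optimised at B3LYP-D3(BJ)/def2-SVP. Between M06-2X/def2-TZVP and ωB97M-V/def2-TZVP this step's barrier moves by -0.1 kcal/mol: from 77.8 kcal/mol to 77.7 kcal/mol. Among the 413 steps of its class computed alike the median move is +0.6 kcal/mol; between -0.9 kcal/mol and +1.7 kcal/mol lie eight of ten: this step lies inside that span. The barrier at M06-2X/def2-TZVP with the class's median added came within 1.5 kcal/mol of the barrier at ωB97M-V/def2-TZVP in eight of ten or more of these steps: allow for as much on a next step of the class. On this step itself 77.8 kcal/mol with the median added gives 78.4 kcal/mol, 0.7 kcal/mol from the 77.7 kcal/mol at ωB97M-V/def2-TZVP: within that allowance; without the median added the miss is 0.1 kcal/mol; this step is itself among the 413 steps counted.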